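Here is the step, `O=C[C:2](=O)[CH2:3][CH3:4]>>[CH2:4]=[CH2:3].O=C[CH:2]=O`, and you start with its bonds: C2-H4 has to be made, C4-H4 and C3-C2 have to be broken. A carbon-hydrogen bond forms, a carbon-carbon bond breaks, a carbon-hydrogen bond breaks and a carbon-carbon single bond becomes a double bond: this pattern the step shares with the other members of its class, steps that start from one molecule, all from two public data sets, all recomputed alike. Of a structure only the changing bonds, and which of them have an atom in common, decide on membership; 10 non-hydrogen atoms is the largest member's size.

What are you looking at? The reactant, `[CH3:4][CH2:3][C:2](=O)C=O`, is an open chain of four carbons, with a methyl group at one end and an aldehyde group at the other. C4 is the carbon of that methyl group, and H4 is one of its three hydrogens. C3 is a methylene group, joined to C4 on one side and to C2 on the other. And C2? It is a ketone carbon: it carries a doubly bonded oxygen, is joined to the aldehyde carbon, and bears no hydrogen at all in the reactant. Which atoms take part in the ring? At the saddle point, C2, C3, C4 and H4 make up a ring of four atoms. What do you get from the one molecule? Two molecules: ethene, `[CH2:4]=[CH2:3]`, where C3-C4 rises to a double bond and C3 and C4 each bear two hydrogens, and glyoxal, `O=C[CH:2]=O`, where C2 now bears the former H4 and has become a second aldehyde carbon.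

Electronic energies in the gas phase, barriers from the minimum at the reactant end of the path; both levels on geometries from B3LYP-D3(BJ)/def2-SVP. From B3LYP/def2-SVP to B3LYP-D3(BJ)/def2-SVP this step's barrier goes from 77.7 kcal/mol to 77.2 kcal/mol: by -0.5 kcal/mol. For that change the class's median is -0.2 kcal/mol over 309 steps computed alike; eight of ten lie between -0.6 kcal/mol and +0.3 kcal/mol; this step lies inside that span. In the median the class hardly moves, by -0.2 kcal/mol: what matters is the allowance; what carries over to a next step computed alike is the barrier at B3LYP/def2-SVP plus the class's median, with an allowance of 0.5 kcal/mol, as an estimate of the barrier at B3LYP-D3(BJ)/def2-SVP: of the steps counted, eight of ten or more bear that out. This step's own two misses: 0.5 kcal/mol with nothing added, 0.3 kcal/mol with the median added (77.5 kcal/mol against 77.2 kcal/mol); the second is within the allowance. This step is one of the 309 steps counted.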